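On seeing the structures, the forecaster thought that this step should be easy. Before that thought can be weighed, a sceptic asks what exactly changes, and the drawing has to answer: `COC(=O)O[C:6](=[CH2:2])[CH2:4][Se@@:8](C)=[O:3]>>COC(=O)O[C:6]([CH2:2][O:3][Se:8]C)=[CH2:4]`. As drawn, from left to right, this step is a [2,3]-sigmatropic rearrangement of an allylic sulfoxide or selenoxide (the Mislow-Evans type).

Read the left side atom by atom. C6 carries an oxygen of the carbonate group and stands in a double bond to the methylene end C2. C6 is also joined to C4, and C4 is joined to Se8. Se8 carries a methyl group and the oxygen O3. On the right side, O3 is bonded to C2 and still to Se8, and Se8 keeps its methyl group. C4 is now the methylene end of a double bond to C6. So C2-O3 forms and C4-Se8 breaks. C2-C6 drops to a single bond, C6-C4 rises to a double bond, and Se8-O3 drops to a single bond. At the transition state the reacting atoms form a ring of five atoms: C2, C6, C4, Se8 and O3.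

What can a reader of these structures say about how hard all this is? The forecaster reasoned that the carbon-selenium bond was long and weak and that the new carbon-oxygen bond was strong. The forecaster concluded that the step should release energy and that its barrier should be low. The forecaster judged that the transition state should be early because the step released energy and the selenium bond was weak. The carbon-selenium bond would be stretched only moderately at that point, and the carbon-oxygen bond would still be long. It guessed a value for each of these two lengths, and it guessed a value for the barrier.

Each of these claims can be put to the calculation, one at a time. What has to be known before anything else is where the atoms stand at the saddle point.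

Is the breaking bond stretched, and by how much? The optimised structures have C4-Se8 at 2.02 Å at the reactant end of the path and C4-Se8 at 2.49 Å at the transition state. The forecast of 2.38 Å for C4-Se8 is 0.11 Å shorter than the calculated value and counts as a hit.

And the closing bond, how long is it at that same point? The optimised structures have C2-O3 at 1.42 Å at the product end of the path and C2-O3 at 2.07 Å at the transition state. The forecast of 2.12 Å for C2-O3 is 0.05 Å longer than the calculated value and counts as a hit.

A length says where atoms stand. It says less about what has become of the bonds between them, and that needs a second measure. For this, bond orders are Wiberg bond orders in the IAO basis and charges are IAO charges, at B3LYP-D3(BJ)/def2-SVP. The two bonds being made and broken come out with C2-O3 with a bond order of 0.36 at the transition state and C4-Se8 with a bond order of 0.42. The remaining links of the ring stand as C6-C4 with a bond order of 1.39, C2-C6 with a bond order of 1.47 and Se8-O3 with a bond order of 1.17.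

What happens to the charge on the atoms that part with each other's double bond? Selenium carries 1.13 e on Se8 at the reactant end of the path and 0.81 e on Se8 at the transition state. The migrating oxygen carries -0.88 e on O3 at the reactant end of the path and -0.70 e on O3 at the transition state.

How far along the way, then, does the saddle point stand? C2-O3 has made 35% of its change in bond order, and C4-Se8 has made 48% of its change in bond order. On average the two forming and breaking bonds stand at 41% of their change in bond order. The two bonds have a synchronicity of 0.85 at the transition state. On the look of the saddle point, the blind forecast that the transition state would be early does not hold: the transition state is central.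

One more thing has to be settled before any energy means anything: does something lie between the two ends? The path has a single stage.

Energies can now be asked for, and their terms have to be fixed. Here, what follows is enthalpy at ωB97M-V/def2-TZVP on geometries from B3LYP-D3(BJ)/def2-SVP in the gas phase, with each barrier counted from the minimum at the reactant end of the path, wherever nothing else is named. What separates the two ends? The step comes out with a reaction energy that comes to -12.9 kcal/mol in enthalpy between the minima at the two ends of the path at ωB97M-V/def2-TZVP//B3LYP-D3(BJ)/def2-SVP in the gas phase.

How high is the pass between them, and does the answer depend on the method chosen? On the geometries optimised at B3LYP-D3(BJ)/def2-SVP, the saddle point's and those of the minima on both sides, the barrier in enthalpy above the minimum at the reactant end of the path in the gas phase comes to 9.1 kcal/mol at B3LYP-D3(BJ)/def2-SVP, 14.5 kcal/mol at M06-2X/6-31G(d), 18.0 kcal/mol at M06-2X/def2-TZVP, 11.8 kcal/mol at PBE0-D3(BJ)/def2-SVP and 18.1 kcal/mol at ωB97M-V/def2-TZVP. The blind forecast of 11.0 kcal/mol for the barrier in enthalpy above the minimum at the reactant end of the path at ωB97M-V/def2-TZVP//B3LYP-D3(BJ)/def2-SVP in the gas phase lies 7.1 kcal/mol under the calculated value.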